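`C1CC[C:1]2(C1)[O:6][O:5][O:9][CH2:2]2`

Which bonds change in this step, and how high is its barrier? C1 is a spiro carbon: it belongs to a carbocyclic five-membered ring with four methylene groups, and it also carries O6 and the methylene carbon C2. The oxygens O6, O5 and O9 form a chain from C1, and O9 is bonded to C2, giving a ring of five atoms with C1 and C2. The step as drawn is `C1CC[C:1]2(C1)[O:6][O:5][O:9][CH2:2]2>>[O+:9]([O-:5])=[CH2:2].C1CC[C:1](=[O:6])C1`. As drawn, from left to right, this step is a cycloreversion of a primary ozonide to a carbonyl oxide and a carbonyl compound. C2-C1 breaks and O5-O6 breaks, and the ring of oxygens opens. In the product `[CH2:2]=[O+:9][O-:5]`, C2-O9 rises to a double bond; O9 carries the positive formal charge and the terminal O5 the negative one. In the product cyclopentanone, `[O:6]=[C:1]1CCCC1`, O6-C1 rises to a double bond, and C1 is now a carbonyl carbon. Gas phase, electronic energies, barriers from the reactant at its lowest located minimum; the geometries come from B3LYP-D3(BJ)/def2-SVP. 30.5 kcal/mol at M06-2X/def2-TZVP, 29.2 kcal/mol at ωB97M-V/def2-TZVP: this step's barrier moves by -1.3 kcal/mol between the two. Its class, 31 steps computed alike, has a median of -1.4 kcal/mol for that change, with eight of ten from -1.8 kcal/mol to -1.3 kcal/mol: this step lies at the upper edge of that span. To estimate the barrier at ωB97M-V/def2-TZVP of a next step computed alike, take its barrier at M06-2X/def2-TZVP, add the median of the class and keep 0.4 kcal/mol as allowance; eight of ten or more of the counted steps lay inside. If nothing is added, this step's barrier at M06-2X/def2-TZVP is 1.3 kcal/mol off the one at ωB97M-V/def2-TZVP; the class's median added gives a sum of 29.1 kcal/mol, 0.1 kcal/mol away: within the allowance. This step is itself among the 31 steps counted. ωB97M-V/def2-TZVP puts the barriers of this class too high, and here B3LYP-D3(BJ)/def2-SVP happens to be the better guide: in the gas phase it gives this step an electronic barrier of 19.3 kcal/mol above the reactant at its lowest located minimum.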